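Notes to self on the addition of `C=[N+]([O-])CC` to `C=CC(N)=O`, labelled as `CC[N+:1](=[CH2:3])[O-:7].NC(=O)[CH:9]=[CH2:8]>>CC[N:1]1[CH2:3][CH2:8][C@H:9](C(N)=O)[O:7]1`.

Start with what sits where. In `CC[N+:1](=[CH2:3])[O-:7]` the nitrogen N1 carries an ethyl group and a formal positive charge, is drawn with a double bond to the unsubstituted methylene C3, and is bonded to O7, which carries the formal negative charge. So the three reacting atoms of this partner are C3, N1 and O7, in that sequence. In `NC(=O)[CH:9]=[CH2:8]` the alkene is C8 and C9. C8 is the bare methylene end. C9 holds the primary amide group through its carbonyl carbon.

The product `CC[N:1]1[CH2:3][CH2:8][C@H:9](C(N)=O)[O:7]1` is a saturated ring of five atoms. Going round it: N1, C3, C8, C9, O7 and back to N1. The ethyl group stays on N1 and the amide group stays on C9, which is now a stereocentre next to the ring oxygen.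

Bond bookkeeping from the drawings. Two new bonds: C3-C8 forms and O7-C9 forms. C3-N1 drops to a single bond. C8-C9 drops to a single bond. The formal charges on N1 and O7 are gone in the product. At the saddle point the reacting atoms form a ring of five atoms, and the geometry treated is the exo one, with the amide carbonyl group s-cis to the reacting C8-C9 double bond.

Questions to carry along the path. Where in the bond-changing stretch does the transition state lie? How high is it? Is there any stop on the way, or is it one pass? Which of the two new bonds has come further at the top? And where do the two contacts stand close to the product end?

Conventions before any number goes in. On energies, what follows is electronic energy at B3LYP-D3(BJ)/def2-SVP in the gas phase wherever nothing else is named, with each barrier counted from the complex of the two partners. On the bonding measures, the bond orders are of Wiberg's kind, in the IAO basis and the charges are IAO charges.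

Shape of the path to begin with: the path runs in one stage. For the location of the top, the transition state lies at 43% of the stretch of the path in which the bonds change, and judged by how far the bond changes have come, the transition state is early.

How high? The optimised saddle point corresponds to a 10.2 kcal/mol barrier in electronic energy above the complex of the two partners at B3LYP-D3(BJ)/def2-SVP in the gas phase. A single-point energy on the same geometry yields a 13.7 kcal/mol barrier in electronic energy above the complex of the two partners at ωB97M-V/def2-TZVP//B3LYP-D3(BJ)/def2-SVP in the gas phase.

Now the two new bonds at the top. According to the computed bond orders, C3-C8 is further along than O7-C9 at the transition state.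

Next I want a point just past the saddle, looking at the carbon-carbon contact and the oxygen-carbon contact side by side: at 49% of the stretch of the path in which the bonds change the electronic energy at B3LYP-D3(BJ)/def2-SVP in the gas phase is 9.6 kcal/mol above the complex of the two partners, with C3-C8 at 1.96 Å (bond order 0.57), O7-C9 at 2.20 Å (0.35).

A related marker for each bond is where its own change is at the midpoint. In the calculation C3-C8 reaches half of its change at 46% of the stretch of the path in which the bonds change, and O7-C9 reaches half of its change at 62% of that stretch.

What remains is the product end of the stretch. The things to look at there are the same two distances, their bond orders, and the energy against the complex: at 97% of the stretch of the path in which the bonds change the electronic energy at B3LYP-D3(BJ)/def2-SVP in the gas phase is 16.0 kcal/mol below the complex of the two partners, with C3-C8 at 1.56 Å (bond order 0.96), O7-C9 at 1.61 Å (0.84).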